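One bond has to be made and two have to be broken in `COc1ccc([C:8](C)(C)[C:4](=[O:6])[N-:7][Br:1])cc1>>COc1ccc([C:8](C)(C)[N:7]=[C:4]=[O:6])cc1.[Br-:1]`: C8-N7 forms, and C8-C4 and N7-Br1 break. The step drawn here, read from left to right, is a Hofmann rearrangement of an N-haloamide anion to an isocyanate and a halide ion. C8 carries two methyl groups and a benzene ring with a methoxy group in the para position, and it moves with these three substituents from C4 to N7. C4 is the carbonyl carbon, bonded to O6. N7 carries the formal negative charge of the reactant and the bromine atom Br1. In the product, C4 stands between N7 and O6, C4-N7 rises to a double bond, and the bromine departs as bromide.

The drawing leaves a few questions open. Does the path pass through an intermediate? How far has each of the three bonds come at the saddle point? Where does the negative charge go as the bromine leaves?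

The path has a single stage. The next thing to look at is the transition state. The optimised anion has C8-C4 at 1.57 Å at the reactant end of the path and N7-Br1 at 1.96 Å. The saddle point shows 2.30 Å for C8-N7 and 1.84 Å for C8-C4 and 2.47 Å for N7-Br1 at the transition state. The isocyanate has C8-N7 at 1.47 Å at the product end of the path.

Lengths give one view of the saddle point; bond orders and charges give another. Bond orders are Wiberg bond orders in the IAO basis and charges are IAO charges, at B3LYP-D3(BJ)/ma-def2-SVP (with p functions on hydrogen). N7-Br1 stands at 58% of its change in bond order at the transition state, and C8-C4 stands at 43% of its change in bond order. For the bond being made, C8-N7 stands at 16% of its change in bond order. As for the sequence, along the path C8-C4 changes before C8-N7, and along the path C8-N7 lags behind N7-Br1. The three forming and breaking bonds have made 39% of their change in bond order on average at the transition state, and the saddle point is early. Around C4, the saddle point has a C4-N7 bond order of 1.80 at the transition state and a C4-O6 bond order of 1.57.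

What of the negative charge? The anion has Br1 with a charge of -0.11 e at the reactant end of the path and N7 with a charge of -0.57 e. The saddle point has Br1 with a charge of -0.63 e at the transition state and N7 with a charge of -0.40 e.

That leaves the height of the step and the place where it ends. Unless something else is named, an energy here is an electronic energy at ωB97M-V/def2-TZVP on geometries from B3LYP-D3(BJ)/ma-def2-SVP (with p functions on hydrogen) in a conductor-like polarizable continuum model of water and a barrier is counted from the minimum at the reactant end of the path; the geometries were optimised in that medium too. The climb to the saddle point comes out as a barrier of 18.7 kcal/mol at ωB97M-V/def2-TZVP//B3LYP-D3(BJ)/ma-def2-SVP (with p functions on hydrogen) in a conductor-like polarizable continuum model of water, in electronic energy, above the minimum at the reactant end of the path. Beyond the saddle point lie the isocyanate and the bromide ion, with a reaction energy of -43.4 kcal/mol at ωB97M-V/def2-TZVP//B3LYP-D3(BJ)/ma-def2-SVP (with p functions on hydrogen) in a conductor-like polarizable continuum model of water, in electronic energy, between the minima at the two ends of the path.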